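Bonds to make and break in `Cl[C:3]#[N+:7][O-:2].CS(=O)(=O)[C:5]#[N:4]>>CS(=O)(=O)[c:5]1[o:2][n:7][c:3](Cl)[n:4]1`: C3-N4 forms, O2-C5 forms, nothing breaks outright, and C3-N7 and N4-C5 are drawn triple on the left and double in the ring on the right. Now the two molecules, as drawn. The one holding C3 is a nitrile oxide, a three-atom chain running C3, N7, O2. Chlorine sits on C3, N7 has a formal plus charge, and O2 has a formal minus charge and is bonded to N7 alone. The other molecule is methanesulfonyl cyanide. N4 is the terminal nitrogen of its cyano group, and C5, the cyano carbon, is bonded directly to the sulfur. That sulfur also carries two oxygens and a methyl group. Note to self: both carbons that take a new bond have a substituent on them, whereas O2 and N4 are chain or group ends with nothing else attached. The product has a new ring of five atoms. C3 now bears chlorine and two ring nitrogens, C5 bears the sulfonyl group plus O2 and N4, and the formal charges on N7 and O2 are gone.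

Of this reaction's class 33 reactions are computed by us and summarised on a card (the numbers of one class's reactions, counted together); each is, as drawn, a 1,3-dipolar cycloaddition of a nitrile oxide to a nitrile; these reactions all pair a nitrile oxide with a nitrile whose cyano group stands on a saturated carbon or an aromatic ring, a cyanoformate ester, a carbamoyl cyanide, a sulfonyl cyanide, or an N,N-disubstituted cyanamide; each holds 8 to 11 non-hydrogen atoms in all. Electronic energies throughout, at ωB97M-V/def2-TZVP//B3LYP-D3(BJ)/def2-SVP in the gas phase; barriers are measured from the separated molecules. Half of the card's barriers lie under 10.7 kcal/mol, half over it; the middle eight tenths reach from 8.6 kcal/mol to 14.1 kcal/mol. The card's test on itself: each member is left out in turn and given the median of the others; the mean absolute error is 1.8 kcal/mol, and 61% of the estimates lie within two kcal/mol. Estimated from the other members alone, this reaction's barrier is 10.8 kcal/mol. This reaction's calculated barrier is 7.0 kcal/mol. This barrier lies under the lower end of the span in which eight of ten of the card's barriers lie. The estimate came out 3.8 kcal/mol too high, a miss larger than the card's mean error of 1.8 kcal/mol. At the saddle point, C3-N4 measures 1.97 Å to 2.09 Å in eight of ten of the card's reactions, 2.03 Å by the card's estimate and 2.12 Å in the calculation; O2-C5 measures 2.19 Å to 2.51 Å in eight of ten of the card's reactions, 2.29 Å by the card's estimate and 2.22 Å in the calculation.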